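At the reactant end of the path there are still two molecules, the ones on the left of the arrow in `C[O:8][C:4]Cl.C[SiH:7](C)c1ccc(F)cc1>>C[O:8][C@H:4](Cl)[Si:7](C)(C)c1ccc(F)cc1`. The carbene carbon C4 carries just two groups: a chlorine atom and the methoxy group, bound through O8. In the hydrosilane, Si7 carries two methyl groups, a phenyl ring with fluorine in the para position, and the hydrogen H7. As drawn, from left to right, this step is an insertion of a singlet carbene into the Si-H bond of a hydrosilane.

On the right of the arrow, C4 carries four different groups: chlorine, O8, Si7 and the former H7. Two bonds form, C4-Si7 and C4-H7, and one breaks, Si7-H7. So H7 has a new neighbour in C4, and Si7 keeps its two methyl groups and its ring. The chlorine atom and the methoxy group stay on C4 as drawn, and the ring with its fluorine is drawn alike on both sides. No ring forms or opens in this step; the only ring in the drawing is the one on silicon.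

Energies and bond orders need their conventions before any number enters. Here the level is B3LYP-D3(BJ)/def2-SVP in the gas phase, energies are told in electronic energy and a barrier is measured from the complex of the two partners, save where something else is named. The charges are IAO charges and the bond orders are of Wiberg's kind, in the IAO basis.

The three atoms to watch are therefore C4, Si7 and H7. Where do they stand near the start of the stretch in which the bonds change? At 2% of the stretch of the path in which the bonds change, the electronic energy at B3LYP-D3(BJ)/def2-SVP in the gas phase is 3.7 kcal/mol above the complex of the two partners, with C4-Si7 at 2.92 Å (bond order 0.06), C4-H7 at 2.29 Å (0.04), Si7-H7 at 1.49 Å (0.86).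

Again the atoms to look at are C4, Si7 and H7. How do the lengths and bond orders of C4-Si7, C4-H7 and Si7-H7 stand at the next point of the path? At 50% of that stretch the energy is 9.2 kcal/mol, with C4-Si7 at 2.38 Å (bond order 0.26), C4-H7 at 1.96 Å (0.16), Si7-H7 at 1.52 Å (0.73). The path goes on beyond the point at 50% of that stretch: the energy there is still 71.1 kcal/mol above the minimum at the product end of the path. The calculation gives a -61.9 kcal/mol reaction energy between the minima at the two ends of the path, in electronic energy at B3LYP-D3(BJ)/def2-SVP in the gas phase.

Where does the transition state lie? The transition state comes at 69% of the stretch of the path in which the bonds change.

How high does the energy stand there? The climb to this saddle point comes out as a 10.5 kcal/mol barrier above the complex of the two partners, in electronic energy at B3LYP-D3(BJ)/def2-SVP in the gas phase. Beside it stands an 11.0 kcal/mol barrier above the complex of the two partners, in electronic energy at ωB97M-V/def2-TZVP//B3LYP-D3(BJ)/def2-SVP in the gas phase.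

The three bonds in question are C4-Si7, C4-H7 and Si7-H7. How far have they changed at the transition state? At the transition state the three forming and breaking bonds stand, on average, at 40% of their change in bond order; under 40% counts as early and over 60% as late, so it is central; the per cent of the stretch measures something else, the place on the way.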